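`C[c:2]1[cH:7][cH:6]c(=O)o[cH:4]1.c1ccc([C:5]#[CH:1])nc1`

Notes to self on this pair. Same in both reactions: the ring `C[c:2]1[cH:7][cH:6]c(=O)o[cH:4]1` meets a terminal alkyne, and two bonds form in the same step, C6-C1 and C4-C5. The ring is six-membered, five carbons and one oxygen, with a ring carbonyl and a methyl group. C4 is the ring carbon bonded to the ring oxygen, C6 sits next to the carbonyl carbon, and the methyl group sits on C2. On the alkyne, C1 carries hydrogen. The drawn product has double bonds at C7-C2 and C1-C5, with the carbonyl and the ring oxygen left as a bridge between C6 and C4.

The one change is the group on C5: 2-pyridyl in `[CH:1]#[C:5]c1ccccn1`, tert-butyl in `[CH:1]#[C:5]C(C)(C)C`. In the 2-pyridyl member a ring carbon next to the ring nitrogen is joined to C5; in the tert-butyl member it is a carbon bearing three methyl groups. C5 is one end of the new bond C4-C5, and the group sits directly on it.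

What does this swap do to the barrier? What happens at each end of the alkyne at the transition state? Where does each reaction end?

The level is ωB97M-V/def2-TZVP//B3LYP-D3(BJ)/def2-SVP in the gas phase and the energies are given in electronic energy, unless something else is named; a barrier is counted from the separated molecules. On the barrier, from the tert-butyl member to the 2-pyridyl member the barrier in electronic energy above the separated molecules at ωB97M-V/def2-TZVP//B3LYP-D3(BJ)/def2-SVP in the gas phase goes down by 4.1 kcal/mol, from 23.7 kcal/mol to 19.6 kcal/mol.

Now the two transition states. By bond order is meant the Wiberg bond order in the IAO basis, by charge the IAO charge, at B3LYP-D3(BJ)/def2-SVP. As for their place on the path, the transition state is early in both members. Start at the carbon with the group: C4-C5 at the transition state of the tert-butyl member, 2.27 Å, is longer than that bond at the transition state of the 2-pyridyl member, 2.20 Å. At the other end of the alkyne, C6-C1 at the transition state of the tert-butyl member, 2.23 Å, is shorter than that bond at the transition state of the 2-pyridyl member, 2.28 Å.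

Which new bond has come further in each member? C6-C1 and C4-C5 are about equally far along at the transition state of the tert-butyl member, and C4-C5 and C6-C1 are about equally far along at the transition state of the 2-pyridyl member.

Then the reacting carbons and their charges. The charge on C1 at the transition state of the 2-pyridyl member, -0.19 e, is more positive than that at the transition state of the tert-butyl member, -0.22 e, and the two members are about the same in the charge on C6, the charge on C4 and the charge on C5, all at the transition state.

And the end of the step? For the two products, the reaction energy in electronic energy between the separate, relaxed molecules of the two sides at ωB97M-V/def2-TZVP//B3LYP-D3(BJ)/def2-SVP in the gas phase for the tert-butyl member, -41.2 kcal/mol, is higher than that for the 2-pyridyl member, -44.9 kcal/mol.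

Back to the barrier, the barrier in electronic energy above the separated molecules at B3LYP-D3(BJ)/def2-SVP in the gas phase for the 2-pyridyl member, 14.7 kcal/mol, is lower than that for the tert-butyl member, 19.7 kcal/mol.

Does the C4-C5 distance at the transition state go along with the barrier in this pair?

In this pair the lower barrier in electronic energy above the separated molecules at ωB97M-V/def2-TZVP//B3LYP-D3(BJ)/def2-SVP in the gas phase goes with the shorter C4-C5 distance at the transition state.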